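`[H]/N=C1/[N:4]=[CH:1][N:3](C)[C:9]1=C`

The ring to keep your eye on has four atoms at the saddle point, C1, N3, C9 and N4, and you find them labelled in `[H]/N=C1/[N:4]=[CH:1][N:3](C)[C:9]1=C>>[H]/N=C1/[N:4](/[CH:1]=[N:3]/C)[C:9]1=C`. A carbon-nitrogen bond forms, a carbon-nitrogen bond breaks, a carbon-nitrogen single bond becomes a double bond and a carbon-nitrogen double bond becomes a single bond: this step and the other members of its class, steps that start from one molecule, taken from a public data set and computed anew, share this pattern of bonds. The sorting looks at the changing bonds and at which of them share an atom, at nothing beyond in the molecule; the members hold up to 9 non-hydrogen atoms.

What are you looking at on the left? A five-membered ring of C1, N3, C9, N4 and one unlabelled carbon that stands between N4 and C9. That unlabelled carbon carries an imine group outside the ring, with a hydrogen on its nitrogen. C9 carries a methylene group outside the ring and is bonded to N3, which bears a methyl group. C1 bears one hydrogen, stands between N3 and N4, and is double-bonded to N4.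

Which bonds change? C9-N4 forms, a new bond across the ring. N3-C9 breaks, and the ring opens there. N3-C1 rises to a double bond, and C1-N4 drops to a single bond.

What do you get on the right? A new three-membered ring of N4, C9 and the imine carbon. N4 now bears an open chain as its third substituent: C1 with its hydrogen, double-bonded to N3, and N3 ends the chain with its methyl group.

Measured from the minimum at the reactant end of the path, the two barriers share one level, B3LYP-D3(BJ)/def2-SVP, which also gave geometries and harmonic frequencies; the gas counts as ideal, 1 atm, 298.15 K; in this class one molecule passes through the saddle point. Three terms lead from the electronic barrier to the free energy of activation: zero-point energy, thermal enthalpy, and minus the temperature times the entropy, each as a change. This step's barrier: 93.7 kcal/mol in electronic energy, 88.3 kcal/mol in free energy; the correction is -5.4 kcal/mol. Taken alone the entropy term amounts to -1.6 kcal/mol; with one molecule, translation is kept and rotation nearly so, and what changes is vibration. 76 steps of the class are counted: their median correction is -1.8 kcal/mol, and four of five run from -3.2 kcal/mol to -0.7 kcal/mol; this step's correction lies under that range. Taking 1.8 kcal/mol off the electronic barrier of each of these steps gave the one in free energy to within 1.4 kcal/mol in at least four cases in five: the margin to keep. Tried on this step: 93.7 kcal/mol with 1.8 kcal/mol taken off comes to 91.9 kcal/mol; the calculation gives 88.3 kcal/mol: 3.6 kcal/mol off, outside the margin.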